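What does each molecule of this step carry at its reacting atoms, and which bonds between which labelled atoms are new on the product side?

The reaction as drawn is `C[N-:9][N+:4]#[C:6]C(F)(F)F.Fc1cc(F)cc([C:5]#[N:7])c1>>C[n:9]1[n:4][c:6](C(F)(F)F)[n:7][c:5]1-c1cc(F)cc(F)c1`: a methyl group sits on N9 and a trifluoromethyl group on C6, at the two ends of one molecule, and an aryl ring sits on C5 of the other.

As drawn, from left to right, this step is a 1,3-dipolar cycloaddition of a nitrile imine to a nitrile.

The left-hand molecule with the methyl group is an open chain running N9, N4, C6. N9 carries the formal negative charge and is singly bonded to N4, which carries the formal positive charge, and N4 is triply bonded to C6. Its partner is a benzene ring with two fluorine atoms, each meta to the ring carbon that bears the cyano group; in that group, C5 is triply bonded to N7. The product is one molecule with no formal charges, built on a five-membered ring of three nitrogen atoms and two carbon atoms, running N9, N4, C6, N7, C5 and back to N9. Two bonds are new on the product side: C6-N7 and N9-C5. C6-N4 and N7-C5, each triple on the left, are ring bonds on the right, and no pair of atoms bonded on the left is parted on the right.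

One set of geometries, optimised at B3LYP-D3(BJ)/def2-SVP, serves both levels; electronic energies in the gas phase are used throughout; reaction energies are differences between the separate, relaxed molecules of the two sides.

From B3LYP-D3(BJ)/def2-SVP to B3LYP-D3(BJ)/def2-TZVP this step's reaction energy goes from -87.6 kcal/mol to -78.1 kcal/mol: a shift of +9.5 kcal/mol.

Within the class, over 63 counted steps, shifts run from +8.1 kcal/mol to +10.5 kcal/mol in eight cases of ten, with a median of +9.2 kcal/mol; this step is among those counted and lies inside that span.

For a further step of this class, the estimate of the reaction energy at B3LYP-D3(BJ)/def2-TZVP is the value at B3LYP-D3(BJ)/def2-SVP plus 9.2 kcal/mol; 1.3 kcal/mol is the margin (how far that span reaches from its median); the margin tells how well the one level can stand in for the other in this class, not how accurate either is.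

Applied to this step, the rule turns -87.6 kcal/mol into -78.4 kcal/mol (plus 9.2 kcal/mol); the value computed at B3LYP-D3(BJ)/def2-TZVP is -78.1 kcal/mol; the two values lie 0.3 kcal/mol apart, inside the margin.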